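The forecaster could see the drawn structures, the two bonds marked for change and the question put to it. It could see no energy and no distance from the calculation. The reaction on the page is `c1c(COc2[c:3]([Cl:6])cc(nc2)-c2nnc(N)o2)cccc1Cl.c1c[n-:5]nc1>>c1(ncc(OCc2cc(ccc2)Cl)[c:3](c1)-[n:5]1nccc1)-c1oc(nn1)N.[Cl-:6]`.

What happens here is an attack by an anion at a halogen-bearing aromatic carbon.

On the left C3 carries Cl6, and the pyrazolide brings N5 with its negative charge. On the right C3 is bonded to N5, and Cl6 stands alone as chloride. The bond C3-N5 forms and the bond C3-Cl6 breaks.

The forecaster reasoned that the ring nitrogen para to C3 could take on the negative charge of the attack. It thought the oxadiazole ring would help by induction. It expected the lone pair of the benzyloxy oxygen to work against the attack. The forecaster judged the pyrazolide to be only a moderate nucleophile. The forecaster reasoned that chloride would be a decent leaving group. With only one ring nitrogen, the addition intermediate should be shallow or absent. The forecaster assumed that the anion would have to give up some of its binding to reach C3, and that this would add to the barrier. It also reasoned that the anion would stay reactive. The forecaster concluded with a single figure for the barrier. For the transition state it pictured the carbon-nitrogen bond as largely formed. It expected the carbon-chlorine bond to be stretched only moderately.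

OrbMol v2 (a neural network potential) produced both geometries and energies.

Barriers count from the complex of both partners, as gas-phase electronic energy, save where noted.

For this step the computation shows a barrier of 15.0 kcal/mol, and the blind forecast of 15.0 kcal/mol for the barrier was right to the printed digit. The step as a whole comes with a -28.3 kcal/mol reaction energy, between the path's two minima, where the products stay together as one complex. The path was traced from one initial conformer.

Now the structure at the top of that climb. GFN2-xTB gave both the charges and the Wiberg bond orders. How far have the two bonds changed? The saddle point shows a bond order of 0.42 for C3-N5 at the saddle point and a bond order of 0.91 for C3-Cl6.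

Distances come next. The optimised structures give C3-N5 of length 1.43 Å at the path's product end. Set beside that stands a C3-N5 distance of 1.95 Å at the saddle point, and the guess of 1.85 Å for C3-N5 was 0.10 Å too short. The bond to chlorine measures a C3-Cl6 distance of 1.73 Å at the path's reactant end. Next comes a C3-Cl6 distance of 1.78 Å at the transition state. The forecast of 2.00 Å for C3-Cl6 was 0.22 Å too long. The potential was trained to match ωB97M-V in def2-TZVPD. A fit to DFT on like steps lowered the energy of the saddle point by three tenths of a kcal/mol.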